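What has to happen to the bonds in `O=[C:1]=[CH:6]/[CH:8]=[CH:9]\[CH:3]=[CH:7]\Oc1ccccc1>>O=[C:1]1[CH:6]=[CH:8][CH:9]=[CH:3][C@H:7]1Oc1ccccc1`, and how high is the barrier of this step?

As drawn, from left to right, this step is a six-electron ring closure of a dienylketene to a cyclohexa-2,4-dienone.

The bond to be made is C1-C7; the drawing has no bond that breaks outright, and the others change in order. In the reactant, C1 is the central carbon of the ketene, holding the oxygen by one double bond and C6 by another. From C6 the open chain runs through C8, C9 and C3 to C7, with double bonds at C8-C9 and C3-C7. C6, C8, C9 and C3 carry one hydrogen each. C7, the other end of the chain, carries one hydrogen and the phenoxy group, joined through its oxygen. Across the step, C1-C6 drops to a single bond, C8-C9 drops to a single bond and C3-C7 drops to a single bond. C6-C8 rises to a double bond, and C9-C3 rises to a double bond. New in the product is a six-membered carbon ring. In it, C1 is a ketone carbon bonded to C7, and C7 bears the hydrogen and the phenoxy group.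

On geometries from B3LYP-D3(BJ)/def2-SVP throughout: electronic energies in the gas phase, with barriers from the reactant at its lowest located minimum. The barrier of this step: 12.4 kcal/mol at B3LYP-D3(BJ)/def2-SVP; 13.8 kcal/mol at B3LYP-D3(BJ)/def2-TZVP; the move, +1.4 kcal/mol. Its class, 115 steps computed alike, has a median of +1.3 kcal/mol for that change, with eight of ten from +0.9 kcal/mol to +1.8 kcal/mol: this step lies inside that span. An estimate for a next step of the class computed alike: its barrier at B3LYP-D3(BJ)/def2-SVP and the class's median on top, 0.5 kcal/mol either way, for the barrier at B3LYP-D3(BJ)/def2-TZVP; eight of ten or more of the counted steps bear that out. Left as it stands, this step's 12.4 kcal/mol at B3LYP-D3(BJ)/def2-SVP lies 1.4 kcal/mol from its barrier at B3LYP-D3(BJ)/def2-TZVP; the sum with the median, 13.7 kcal/mol, is 0.1 kcal/mol off, within the allowance. This step is itself among the 115 steps counted.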